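Molecule A is `N/C(N/N=[CH:9]/[c:4]1n2CCSc2[n:3][c:8]1-[c:1]1[cH:2]c(Cl)s[c:5]1[Cl:7])=N/[H]`. Its imidazole ring shares a nitrogen and a carbon with a dihydrothiazole ring, and it is joined through C8-C1 to a thiophene ring. In that thiophene ring C1 lies between C2 and C5, Cl7 sits on C5, and a second chlorine sits on the other carbon beside the sulfur. Molecule B is `C(=C\c1cc(c(O)cc1)OC)/c1c[c:18]([n:13]([n:14]1)-[c:16]1[c:12](Cl)cc(c[cH:11]1)Cl)/[CH:15]=C/c1ccc(O)c(c1)OC`. Its pyrazole ring is joined through N13-C16 to a benzene ring, with N13 bonded to both N14 and C18. In that benzene ring C16 lies between C11 and C12, and a second chlorine sits on the carbon opposite C16.

Each shows a turn about the bond linking two aromatic rings, by way of the flat form. The axis of molecule A runs from carbon to carbon, and that of molecule B from nitrogen to carbon. OrbMol v2 (a neural network potential) yielded the coordinates and energies. Around C8-C1 of molecule A, N3 is bare, C4 bears an alkene or imine carbon, C2 bears a hydrogen and C5 bears a chlorine. Of the four atoms beside the axis of molecule B, C18 bears an alkene or imine carbon, N14 is bare, C12 bears a chlorine and C11 bears a hydrogen. On this count the neighbours of the two axes are of the same kinds.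

In the flat form of molecule A C4 lines up with C2, and N3 with C5. At the top of the barrier the twist about C8-C1 of molecule A comes to 5°; it is about 50° in the starting form and about 50° in the final form. The hydrogen H9 sits on the chain carbon attached to C4, and H2 sits on C2. Where C4 of molecule A passes C2, the nearest approach is H9···H2 at 1.89 Å. At the top of the barrier, where N3 of molecule A meets C5, N3···Cl7 is down to 2.99 Å. C8-C1 of molecule A is 1.47 Å at all three points. The measure is gas-phase electronic energy, from the starting minimum. This passage costs a 4.1 kcal/mol barrier for molecule A. One starting conformer of each molecule was followed. The end minus the start of molecule A is 0.0 kcal/mol, too little to call one the lower. The potential approximates ωB97M-V in def2-TZVPD.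

Going through the plane brings C18 of molecule B past C11 and N14 past C12. The twist about N13-C16 of molecule B is about 65° in the starting form, 6° at the top of the barrier and about 65° in the final form. The hydrogen H15 sits on C15, the alkene carbon attached to C18, and H11 sits on C11. On the edge where C18 of molecule B faces C11, the closest contact at the top of the barrier is H15···H11 at 2.00 Å. A turn about C18-C15 of molecule B comes with the motion. The turn here carries a barrier of 11.8 kcal/mol for molecule B. Each molecule has a single computed transition state here, and more may exist. End minus start of molecule B comes to 0.0 kcal/mol, and the two count as level.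

Molecule B has the higher barrier, 7.7 kcal/mol above that of molecule A. The chain of molecule A ends in a guanidine group, whereas both alkene arms of molecule B end in a methoxyphenol ring. These molecules differ in more than the groups next to the axis.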